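`CC(=O)/[CH:3]=[N+:5](\C)[CH2-:9].N#CC[CH:7]=[CH2:8]`

The forecaster thought that the acetyl group on C3 would take up part of the negative charge of the ylide. As drawn, from left to right, this step is a 1,3-dipolar cycloaddition of an azomethine ylide to an alkene. Partner A is `[CH2-:9]/[N+:5](C)=[CH:3]/C(C)=O`, which bears C3, N5 and C9, and partner B is `[CH2:8]=[CH:7]CC#N`, which bears C7 and C8. Any chemist can read the connections off the drawing. C3 carries the acetyl group and C9 is a bare methylene end, with N5 and its methyl group between them. The alkene carbon C8 is the terminal one, and C7 carries the cyanomethyl group. C3-C8 forms and C9-C7 forms, so two bonds form in the same step. The product has a five-membered ring with one nitrogen in it, and the acetyl and cyanomethyl groups stay on as side chains.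

The forecaster reasoned that the ylide would therefore be a stabilized one. It judged the cyanomethyl group too remote to activate the alkene. It reasoned that neither partner would be strongly polarized toward the other. The forecaster expected orbital overlap to carry the reaction. It guessed the height of the barrier from that. The forecaster reasoned that C9 would carry more of the negative charge than C3. C9-C7 should then be the shorter of the two new bonds at the transition state, and C3-C8 should be the longer. The forecaster pictured both bonds still beyond their final lengths with the ring clearly forming. It concluded that the transition state would lie in the middle of the path.

Now to the calculation. Barriers are counted from the complex of the two partners; unless something else is named they are given in electronic energy, in the gas phase, at ωB97M-V/def2-TZVP//B3LYP-D3(BJ)/def2-SVP. For the step as a whole the calculation reports a -50.2 kcal/mol reaction energy in electronic energy between the minima at the two ends of the path at ωB97M-V/def2-TZVP//B3LYP-D3(BJ)/def2-SVP in the gas phase. The climb to the saddle point comes out as a barrier in electronic energy above the complex of the two partners at ωB97M-V/def2-TZVP//B3LYP-D3(BJ)/def2-SVP in the gas phase that comes to 7.8 kcal/mol. The blind forecast of 17.0 kcal/mol for the barrier in electronic energy above the complex of the two partners at ωB97M-V/def2-TZVP//B3LYP-D3(BJ)/def2-SVP in the gas phase lies 9.2 kcal/mol over the calculated value.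

What does it take to bend the two partners into shape? The electronic distortion energy of partner A at B3LYP-D3(BJ)/def2-SVP in the gas phase, 9.5 kcal/mol, is larger than that of partner B, 7.4 kcal/mol. Against that stands an electronic interaction energy of -18.2 kcal/mol between the two distorted partners at the transition state at B3LYP-D3(BJ)/def2-SVP in the gas phase.

This exo transition state, with the acetyl carbonyl group s-cis to the reacting double bond beside it, carries a single imaginary frequency of 347i cm-1. Take the new bond at the acetyl carbon: the optimised structure has C3-C8 measuring 2.39 Å at the transition state. The forecast of 2.32 Å for C3-C8 is 0.07 Å shorter than the calculated value and counts as a hit. At the methylene end the same structure shows C9-C7 measuring 2.33 Å. The forecast of 2.22 Å for C9-C7 is 0.11 Å shorter than the calculated value and counts as a hit. In the finished ring the calculation has C3-C8 measuring 1.56 Å at the product end of the path and C9-C7 measuring 1.56 Å.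

How far has the bonding moved by the saddle point? Bond orders are Wiberg bond orders in the IAO basis and charges are IAO charges, at B3LYP-D3(BJ)/def2-SVP. The two new bonds show a C3-C8 bond order of 0.28 at the transition state and a C9-C7 bond order of 0.31. The bonds already present in the partners come in with a C8-C7 bond order of 1.60 and a C9-N5 bond order of 1.36. Counted as progress, C3-C8 stands at 29% of its change in bond order, and C9-C7 stands at 32% of its change in bond order. The two forming bonds have made 31% of their change in bond order on average. The blind forecast that the transition state would be central does not hold: this is an early transition state.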